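What would somebody think on seeing `C[OH:2]` beside `[H]/N=[C:4](\C)[C:1](=C)N`, with nothing to hand but the drawings? The forecaster thought of a four-centre exchange and expected the barrier to be high. The forecaster reasoned that a four-membered arrangement which cleaves a carbon-carbon bond between two unsaturated carbons should offer poor orbital overlap. It reasoned that an electrophilic imine carbon should take up the oxygen lone pair, and that the proton should capture a vinyl-anion-like carbon. These features were expected to bring the barrier down somewhat. On geometry, the forecaster argued that C4 could pyramidalise and use its pi system, so that the oxygen-carbon contact should be short, close to a made bond. The proton was expected to be partly transferred, with the oxygen-hydrogen distance stretched from its resting value. The forecaster assumed a nearly even energy balance between the two sides. The forecaster concluded that the transition state should be central.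

Before any of this can be tested, what do the drawings themselves fix? In the reactants O2 carries H2 and a methyl group, and C4 is bonded to C1. In the products, `[H]/N=[C:4](\C)[O:2]C` and `C=[CH:1]N`, O2 sits on C4 and the former H2 on C1. Two bonds form, H2-C1 and O2-C4. Two bonds break, O2-H2 and C4-C1. At the transition state the four reacting atoms form a ring of four atoms. And what has to be known about the source of the numbers?

The energies are electronic energies at B3LYP-D3/TZVP in the gas phase, each side as the set optimised it, each molecule on its own: the energies and the saddle point come from the RGD1 data set, which assigned the saddle point to this reaction with a trained classifier and reports no path followed from it at a DFT level. Ours are the bond orders (Wiberg, IAO basis) and the IAO charges, at B3LYP-D3(BJ)/def2-SVP on the set's geometries.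

How close has the oxygen come to the imine carbon? The optimised saddle point has an O2-C4 distance of 1.89 Å at the transition state. On that contact, the forecast of 1.62 Å for O2-C4 is 0.27 Å shorter than the calculated value. The next question is where the proton sits between its two partners. The same structure shows an O2-H2 distance of 1.19 Å and an H2-C1 distance of 1.39 Å. The forecast of 1.25 Å for O2-H2 is 0.06 Å longer than the calculated value and counts as a hit. What of the carbon-carbon bond that has to go? In the calculation it appears as a C4-C1 distance of 2.14 Å.

Lengths of different kinds of bond are awkward to set against each other. What share of its change has each bond made? For the two that form: H2-C1 has made 40% of its change in bond order, and O2-C4 has made 40% of its change in bond order. For the two that break: O2-H2 has made 52% of its change in bond order, and C4-C1 has made 68% of its change in bond order. Between the breaking pair, the bond order of C4-C1 at the transition state, 0.32, is smaller than that of O2-H2, 0.42. Over the whole ring, the four forming and breaking bonds have made 50% of their change in bond order on average at the transition state, and the bond orders give a synchronicity of 0.87 at the transition state. Where does that place the saddle point between the two sides? The blind forecast that the transition state would be central holds: this is a central transition state.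

Only the energies remain to be asked about. How do the two sides stand to each other? The computed balance is a -3.7 kcal/mol reaction energy. At this level, for the separate molecules, that is somewhat more downhill than the nearly even balance the forecaster assumed. How high is the way back? For the reverse reaction the data set has a reverse barrier of 79.9 kcal/mol above the separate products. And the forward climb, the one quantity the whole argument was built toward? It comes out as a barrier of 76.2 kcal/mol above the separate reactants. As to that height, the blind forecast of 60.0 kcal/mol for the barrier lies 16.2 kcal/mol under the calculated value.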